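`Fc1ccccc1[C:1](=[O:7])[SiH3:8]>>Fc1ccccc1[C:1][O:7][SiH3:8]`

`c1coc([C:1](=[O:7])[SiH3:8])n1>>c1coc([C:1][O:7][SiH3:8])n1`

As drawn, from left to right, either reaction is a 1,2-shift of silicon from carbon to oxygen in an acylsilane.

Both reactions start from the same reacting unit, in the 2-fluorophenyl member as in the oxazol-2-yl member: C1 is a carbonyl carbon, double-bonded to O7 and single-bonded to Si8, and Si8 is a silicon carrying three hydrogens. In both, Si8-O7 forms and Si8-C1 breaks, so the silyl group passes from C1 to O7 across the carbon-oxygen bond. In the same step C1-O7 drops to a single bond. The one group that is changed is the ring on C1, an atom that loses its bond to Si8. In the 2-fluorophenyl member this group is a six-membered benzene ring with a fluorine on the ring carbon adjacent to the carbon of attachment. In the oxazol-2-yl member it is a five-membered ring of three carbons, one oxygen and one nitrogen, attached through the carbon that lies between the ring oxygen and the ring nitrogen. Each product is a silyloxy carbene: C1 carries two bonds, one to the ring and one to O7, and O7 links C1 to Si8.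

At 1.0 kcal/mol or less a gap counts as too close to call; the geometries come from B3LYP-D3(BJ)/def2-SVP for both kinds of energy, the harmonic frequencies from the same level; the level B3LYP-D3(BJ)/def2-SVP and the gas phase hold for every barrier here; either member's barrier starts from the reactant at its lowest located minimum; a zero-point-corrected energy holds the electronic energy and the zero-point energy of the harmonic vibrations. In electronic energy the barrier is 36.6 kcal/mol for the 2-fluorophenyl member and 39.4 kcal/mol for the oxazol-2-yl member; the 2-fluorophenyl member's is the lower by 2.8 kcal/mol. For the 2-fluorophenyl member the barrier in the zero-point-corrected energy is 36.1 kcal/mol, for the oxazol-2-yl member it is 38.8 kcal/mol; between the two lies a gap of 2.7 kcal/mol, the 2-fluorophenyl member being the lower. Going from electronic energy to the zero-point-corrected energy, the barrier of the 2-fluorophenyl member moves by -0.5 kcal/mol, that of the oxazol-2-yl member by -0.6 kcal/mol; with its sign, as the oxazol-2-yl member's barrier less the 2-fluorophenyl member's, the gap reads +2.8 kcal/mol and then +2.7 kcal/mol: a move of 0.1 kcal/mol. Across 98 counted pairs of 80 reactions in this class, the median size of a barrier's move is 1.0 kcal/mol, that of a gap's move 0.1 kcal/mol; 0.2 kcal/mol or less holds for eight of ten gaps; the order that is called in electronic energy, in 60 pairs, stands in the zero-point-corrected energy in 59, is turned round in none and is too close to call in 1; this pair is one of those counted. With a further pair of the class in view, the gap in the zero-point-corrected energy is usually found within 0.2 kcal/mol of the gap in electronic energy; the barriers themselves move at least twice as far: 1.0 kcal/mol in the median against 0.1 kcal/mol; how true the harmonic treatment is lies outside these numbers. The gap of this pair moves by 0.1 kcal/mol, which lies within the 0.2 kcal/mol of eight in ten; the order of the two holds, with the 2-fluorophenyl member the lower in electronic energy as in the zero-point-corrected energy.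

How often such an estimate holds was counted on some computed cases of the class; for further cases it may hold less often.

The electronic barriers are better taken from ωB97M-V/def2-TZVP, which on the same geometries gives 29.6 kcal/mol for the 2-fluorophenyl member and 33.5 kcal/mol for the oxazol-2-yl member.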